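In `C[C:3]#[N+:9][O-:7]` a methyl group sits on C3, and C3 is joined by a triple bond to N9, which bears a formal positive charge; O7, at the end of the chain, bears a formal negative charge. In `CN(C)/[CH:2]=[CH:6]/C=O` the dimethylamino group sits on C2, the formyl group sits on C6, and a double bond joins C2 to C6. These two molecules give `CN(C)[C@@H:2]1[O:7][N:9]=[C:3](C)[C@H:6]1C=O`. The chain of C3, N9 and O7 offers two ends, C3 and O7, and the double bond offers two carbons, C2 and C6. Three atoms and two atoms can close a ring of five, and the product as drawn holds exactly that ring: C2, O7, N9, C3 and C6 in turn, closed by the bond from C6 to C2. Which end meets which carbon? The drawn product answers this: O7 is bonded to C2, and C3 is bonded to C6. C2 thus carries the dimethylamino group and O7 on the same carbon, while C6 carries the formyl group and C3. C3 keeps its methyl group and is doubly bonded to N9. The formal charges of the chain are absent from the product. C2 and C6 are both drawn as stereocentres. In the same step C3-C6 forms, O7-C2 forms and C6-C2 drops to a single bond. At the saddle point the reacting atoms form a ring of five atoms, and the formyl group is s-trans to the reacting C6-C2 double bond. How high is the barrier of this step?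

Energies are electronic, at B3LYP-D3(BJ)/def2-SVP; the barrier is counted from the complex of the two partners; each number in a solvent rests on single points at the gas-phase geometries and is set against the gas phase; 0.5 kcal/mol or less counts as about the same. The calculation finds a barrier of 17.5 kcal/mol in the gas phase for this step. The conductor-like model lowers the barrier by 0.8 kcal/mol in acetonitrile and lowers it by 0.4 kcal/mol in toluene: the second counts as about the same as in the gas phase. SMD lowers the barrier by 0.6 kcal/mol in acetonitrile and raises it by 0.2 kcal/mol in toluene: the second counts as about the same as in the gas phase. Between the conductor-like model and SMD the barrier differs most for toluene: by 0.6 kcal/mol, SMD's being the higher. By charge is meant the IAO charge. The labelled atoms are C3, N9 and O7 of the chain and C2 and C6 of the double bond; at them C3-C6 and O7-C2 form, C6-C2 drops to a single bond, and C3-N9 is drawn triple in the reactant and double in the product. Signs aside, the labelled atoms bear 0.14 e less charge at the transition state than at the reactant end of the path. In every 100 steps computed alike whose labelled atoms bear over 0.10 e less charge, signs aside, at the transition state, acetonitrile in the conductor-like model lowers the barrier in 31, raises it in 33 and leaves it about the same in 36: this step belongs to the 31 with the lower barrier; in SMD acetonitrile lowers this step's barrier.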